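In `Fc1cc(F)cc([N+:8]([BH3-:9])=[CH2:6])c1>>Fc1cc(F)cc([N:8]([BH2:9])[CH3:6])c1`, which bonds change, and how high is the barrier for that change?

Good question, and the drawing answers the opening part: H9-C6 has to be made and B9-H9 has to be broken. As drawn, from left to right, this step is a hydride shift from boron to carbon in the Lewis adduct of a borane and an imine. The step starts from the Lewis adduct of the borane and the imine, and the B-N bond stays; the saddle point and the path are computed here for that adduct alone, in the gas phase.

Now let us go through the reactant atom by atom, taking our time. B9 bears three hydrogens, H9 among them, and a bond to N8, and it carries the formal negative charge. N8 carries the formal positive charge and has three neighbours: B9, C6 through a double bond, and a carbon of a benzene ring. That ring bears two fluorine atoms, both meta to the ring carbon attached to N8. C6 is a methylene end with two hydrogens of its own. In the product, C6 is a methyl carbon with the former H9 as its third hydrogen, C6-N8 drops to a single bond, B9 bears two hydrogens, and neither B9 nor N8 has a formal charge.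

Measured from the reactant at its lowest located minimum, the two barriers share one level, B3LYP-D3(BJ)/def2-SVP in the gas phase, which also gave geometries and harmonic frequencies; in this class one molecule passes through the saddle point. Vibrations keep half a quantum each even at absolute zero: the zero-point energy; its change on the way to the saddle point goes into the barrier. In electronic energy the barrier is 25.6 kcal/mol, with zero-point energy 24.1 kcal/mol: this step's correction comes to -1.5 kcal/mol. Over 108 counted steps of the class: a median correction of -1.4 kcal/mol, -1.7 kcal/mol to -0.9 kcal/mol for four in five; this step's correction lies inside that range. The rule to carry over: electronic barrier less 1.4 kcal/mol gives the barrier with zero-point energy, within 0.5 kcal/mol for at least four in five counted steps. Applied here the rule yields 24.2 kcal/mol, the calculation 24.1 kcal/mol; that leaves 0.1 kcal/mol, which is inside the margin.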